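`C[C:7](=[O:8])/[CH:4]=[CH:5]/Cl.C[CH:1]=[CH2:2]`

Let us put on the board the ring of six atoms in which the bonds change: O8, C7, C4, C5, C2 and C1, taken in that order around the ring. Here is the step as we draw it: `C[C:7](=[O:8])/[CH:4]=[CH:5]/Cl.C[CH:1]=[CH2:2]>>C[C:7]1=[CH:4][C@@H:5](Cl)[CH2:2][C@H:1](C)[O:8]1`. The step drawn here, read from left to right, is a hetero-Diels-Alder reaction of a heterodiene with an alkene. Reading the drawing, we see that C5-C2 forms and O8-C1 forms. Around the ring, C4-C7 rises to a double bond, C5-C4 drops to a single bond, C7-O8 drops to a single bond and C2-C1 drops to a single bond. The chlorine stays on C5, and a methyl group stays on each of C1 and C7. The transition state in front of us is the exo one.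

We have one saddle point, and its barrier can be quoted in several ways. How high is it in bare electronic energy? What becomes of that height as we pass from one kind of energy to the next? What do other levels of theory make of the same geometries, and what does a solvent do?

We start by agreeing on a convention: here the level is ωB97M-V/def2-TZVP//B3LYP-D3(BJ)/def2-SVP in the gas phase, energies are told in electronic energy and a barrier is measured from the separated molecules, save where something else is named. The calculation gives this saddle point a barrier that comes to 23.4 kcal/mol above the separated molecules, in electronic energy at ωB97M-V/def2-TZVP//B3LYP-D3(BJ)/def2-SVP in the gas phase.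

Now we walk along the kinds of energy, one at a time. Including the zero-point term, we write down a barrier that comes to 25.2 kcal/mol above the separated molecules, in electronic energy with zero-point energy at ωB97M-V/def2-TZVP//B3LYP-D3(BJ)/def2-SVP in the gas phase. With enthalpy we reach a barrier that comes to 24.2 kcal/mol above the separated molecules, in enthalpy at ωB97M-V/def2-TZVP//B3LYP-D3(BJ)/def2-SVP in the gas phase. The next rung is free energy, where the computed entry is a barrier that comes to 38.1 kcal/mol above the separated molecules, in free energy (harmonic, 1 atm) at ωB97M-V/def2-TZVP//B3LYP-D3(BJ)/def2-SVP in the gas phase. Swapping the treatment of the low modes, we arrive at a barrier that comes to 38.3 kcal/mol above the separated molecules, in free energy (low modes after Grimme, 1 atm) at ωB97M-V/def2-TZVP//B3LYP-D3(BJ)/def2-SVP in the gas phase. The standard state of a free energy for dissolved species is the chosen reference concentration at which each species is counted. On the molar scale, the harmonic treatment stands at a barrier that comes to 36.2 kcal/mol above the separated molecules, in free energy (harmonic, 1 M) at ωB97M-V/def2-TZVP//B3LYP-D3(BJ)/def2-SVP in the gas phase. The low-mode treatment on that same scale stands at a barrier that comes to 36.4 kcal/mol above the separated molecules, in free energy (low modes after Grimme, 1 M) at ωB97M-V/def2-TZVP//B3LYP-D3(BJ)/def2-SVP in the gas phase.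

Next we keep the geometries and change the level. The barrier in electronic energy above the separated molecules in the gas phase, always with the saddle point and the minima on both sides as optimised at B3LYP-D3(BJ)/def2-SVP, comes to 16.7 kcal/mol at B3LYP-D3(BJ)/def2-SVP, 20.2 kcal/mol at B3LYP-D3(BJ)/def2-TZVP, 23.2 kcal/mol at M06-2X/def2-TZVP, 22.8 kcal/mol at ωB97X-D/6-311+G(d,p) and 23.4 kcal/mol at ωB97M-V/def2-TZVP. Each of the other levels can also be held against the level of the geometry. Set against B3LYP-D3(BJ)/def2-SVP, B3LYP-D3(BJ)/def2-TZVP//B3LYP-D3(BJ)/def2-SVP raises the barrier, counted from the separated molecules, by 3.5 kcal/mol; both barriers are in electronic energy in the gas phase. Likewise, set against B3LYP-D3(BJ)/def2-SVP, M06-2X/def2-TZVP//B3LYP-D3(BJ)/def2-SVP raises the barrier, counted from the separated molecules, by 6.5 kcal/mol; both barriers are in electronic energy in the gas phase. In the same way, set against B3LYP-D3(BJ)/def2-SVP, ωB97X-D/6-311+G(d,p)//B3LYP-D3(BJ)/def2-SVP raises the barrier, counted from the separated molecules, by 6.1 kcal/mol; both barriers are in electronic energy in the gas phase.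

We turn to the medium last, with two continuum models for each of two solvents. At B3LYP-D3(BJ)/def2-SVP, in electronic energy, a conductor-like polarizable continuum model of acetonitrile in place of the gas phase raises the barrier, counted from the separated molecules, by 1.5 kcal/mol. Beside that entry, at B3LYP-D3(BJ)/def2-SVP, in electronic energy, the SMD (solvation model based on density) continuum model of acetonitrile in place of the gas phase raises the barrier, counted from the separated molecules, by 1.2 kcal/mol. For the other solvent, at B3LYP-D3(BJ)/def2-SVP, in electronic energy, a conductor-like polarizable continuum model of toluene in place of the gas phase moves the barrier, counted from the separated molecules, by 0.8 kcal/mol: the two values count as about the same. With its second model, at B3LYP-D3(BJ)/def2-SVP, in electronic energy, the SMD (solvation model based on density) continuum model of toluene in place of the gas phase moves the barrier, counted from the separated molecules, by 0.9 kcal/mol: the two values count as about the same.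

Where does the step lead? The step shows a reaction energy that comes to -28.0 kcal/mol between the minima at the two ends of the path, in electronic energy at B3LYP-D3(BJ)/def2-SVP in the gas phase. The step has a reaction energy that comes to -29.7 kcal/mol between the minima at the two ends of the path, in electronic energy at ωB97M-V/def2-TZVP//B3LYP-D3(BJ)/def2-SVP in the gas phase.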